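`C[Se@:4](=[O:2])[C:3](C)(C(C(F)F)C(F)F)[CH3:6]`

As drawn, the selenium atom Se4 bears a methyl group and a doubly bonded oxygen, O2, and its remaining bond runs to the carbon C3: `C[Se@:4](=[O:2])[C:3](C)(C(C(F)F)C(F)F)[CH3:6]>>C[Se:4][OH:2].C[C:3](C(C(F)F)C(F)F)=[CH2:6]`. The step drawn here, read from left to right, is a selenoxide syn elimination. The selenium is drawn with a defined configuration. Beside Se4, C3 bears two methyl groups and a methine carbon, and that methine carbon carries two difluoromethyl groups. One of the two methyl groups is C6, and H6 is one of its three hydrogens. In the same step, H6-C6 breaks, H6-O2 forms and C3-Se4 breaks, and C6-C3 rises to a double bond. One molecule gives two products. The first is the selenenic acid `C[Se:4][OH:2]`, in which Se4 bears its methyl group and a single bond to O2, and O2 bears the former H6. The second is the alkene `[CH2:6]=[C:3](C)C(C(F)F)C(F)F`, with C6 as its methylene end and C3 now bearing a methyl group and the methine carbon. B3LYP-D3(BJ)/def2-SVP, gas phase, for energies, geometries and harmonic frequencies alike; in this class one molecule passes through the saddle point, and both barriers count from the reactant at its lowest located minimum. To the electronic barrier is added the change in zero-point energy, the energy that a molecule's vibrations keep even at absolute zero. -3.3 kcal/mol: that is the correction of this step, whose barrier is 17.0 kcal/mol in electronic energy and 13.7 kcal/mol with zero-point energy. Four in five of 158 counted steps of the class show a correction from -3.9 kcal/mol to -3.1 kcal/mol, median -3.6 kcal/mol; this step's correction lies inside that range. An estimate for a further step of the class: its electronic barrier with 3.6 kcal/mol taken off, give or take 0.5 kcal/mol; at least four counted steps in five bear that out. What the median correction gives here, 13.4 kcal/mol, misses the computed 13.7 kcal/mol by 0.3 kcal/mol: inside the margin. This step's electronic barrier is better taken from ωB97M-V/def2-TZVP, which on the same geometries gives 24.7 kcal/mol.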